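I start at the reactant end, with both molecules whole. One is `Cl[C:3]#[N+:2][O-:7]`. In it a chlorine sits on C3, C3 is drawn with a triple bond to N2, and N2 carries the positive formal charge. O7 hangs on N2 and carries the negative one. The other molecule is `C[Si](C)(C)/[CH:8]=[CH:6]\C`. C8 bears the trimethylsilyl group, C6 bears a methyl group, and the two carbons share a double bond.

Now the product, `C[Si](C)(C)[C@@H:8]1[C:3](Cl)=[N:2][O:7][C@@H:6]1C`. I read its ring atom by atom: C8, C3, N2, O7, C6, and back to C8. That is a ring of five atoms as drawn. I compare the two ends and write down what must happen. C3-C8 forms. O7-C6 forms. C3-N2 drops to a double bond. C8-C6 drops to a single bond. Nothing in the drawing breaks outright. I commit to that list and move on.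

What is still open? Where on the path does the transition state lie? How high is it? Does the path have one stage or several? How do the two new bonds stand at each place I visit?

I need conventions, and I fix them now. For bonds, by bond order is meant the Wiberg bond order in the IAO basis, by charge the IAO charge. For energies, unless something else is named, an energy here is an electronic energy at B3LYP-D3(BJ)/def2-SVP in the gas phase, and a barrier is counted from the complex of the two partners.

I step onto the path at its beginning. What I look at there is the pair of gaps that the ring has to close, one between the two carbons, one between oxygen and carbon. In the calculation, 1% into the stretch of the path in which the bonds change, the electronic energy at B3LYP-D3(BJ)/def2-SVP in the gas phase stands at 5.5 kcal/mol above the complex of the two partners; C3-C8 is 2.68 Å long (bond order 0.05), O7-C6 is 2.66 Å long (0.05).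

Next I look for the top. I keep my eye on the same two gaps and ask how much bond order each has when the energy peaks. On its location, the transition state comes at 26% of the stretch of the path in which the bonds change. At that place, 26% into the stretch of the path in which the bonds change, the electronic energy at B3LYP-D3(BJ)/def2-SVP in the gas phase stands at 8.5 kcal/mol above the complex of the two partners; C3-C8 is 2.36 Å long (bond order 0.22), O7-C6 is 2.42 Å long (0.17). The reacting atoms form a ring of five atoms there. As a verdict on position, judged by how far the bond changes have come, the transition state is early.

Then the height itself. The computed profile has a barrier of 8.5 kcal/mol in electronic energy above the complex of the two partners at B3LYP-D3(BJ)/def2-SVP in the gas phase. A second energy on the same geometry yields a barrier of 11.5 kcal/mol in electronic energy above the complex of the two partners at ωB97M-V/def2-TZVP//B3LYP-D3(BJ)/def2-SVP in the gas phase.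

Now the shape of the whole route. Is there a resting place between the two ends? According to the computed path, the path runs in one stage.

That leaves the two new bonds. I ask where each passes its midpoint. For the carbon-carbon contact, C3-C8 reaches half of its change at 47% of the stretch of the path in which the bonds change. For the oxygen-carbon contact, O7-C6 reaches half of its change at 55% of that stretch. I let those two marks stand as they are.

Last stop, the product end. I want to see the two ring-closing distances there and where the energy has gone. Close to the end of the computed path, 96% into the stretch of the path in which the bonds change, the electronic energy at B3LYP-D3(BJ)/def2-SVP in the gas phase stands at 38.5 kcal/mol below the complex of the two partners; C3-C8 is 1.58 Å long (bond order 0.97), O7-C6 is 1.64 Å long (0.82).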